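`C[C:8]#[N+:2][O-:9].O=C/[CH:3]=[CH:4]/c1ccco1`

The ring in which the bonds change at the saddle point holds five reacting atoms, C8, N2, O9, C3 and C4, in the reaction `C[C:8]#[N+:2][O-:9].O=C/[CH:3]=[CH:4]/c1ccco1>>C[C:8]1=[N:2][O:9][C@H:3](C=O)[C@H:4]1c1ccco1`.

As drawn, from left to right, this step is a 1,3-dipolar cycloaddition of a nitrile oxide to an alkene.

The nitrile oxide `C[C:8]#[N+:2][O-:9]` carries a methyl group on C8, and C8 is joined to N2 by a triple bond. N2 bears a formal positive charge. O9 is bound to N2 by a single bond and bears a formal negative charge.

The alkene `O=C/[CH:3]=[CH:4]/c1ccco1` is an unsaturated aldehyde. Its double bond joins C3 and C4, and each of these two carbons carries one hydrogen atom. C3 also carries the formyl group. C4 also carries a furan ring, attached through the ring carbon next to the ring oxygen. The formyl group and the furan ring are drawn trans across the double bond.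

Two bonds form. C8-C4 joins the carbon of the nitrile oxide to the alkene carbon that carries the furan ring, and O9-C3 joins the oxygen of the nitrile oxide to the alkene carbon that carries the formyl group. C4-C3 drops to a single bond, and C8-N2 drops to a double bond. As drawn, the methyl group, the formyl group and the furan ring stay attached to the same atoms from reactants to product.

The product `C[C:8]1=[N:2][O:9][C@H:3](C=O)[C@H:4]1c1ccco1` contains a new five-membered ring and bears no formal charges. In it C8 bears the methyl group, C3 bears the formyl group and a hydrogen atom, and C4 bears the furan ring and a hydrogen atom. C3 and C4 are now drawn as stereocentres.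

Counted from the separated molecules; in this class two molecules meet at the saddle point; all at B3LYP-D3(BJ)/def2-SVP, geometries and harmonic frequencies too, as ideal gases at 298.15 K and 1 atm each. From electronic to Gibbs free energy a barrier adds three changes: zero-point energy, thermal enthalpy, and entropy times minus the temperature. In electronic energy 9.6 kcal/mol, in free energy 22.0 kcal/mol: this reaction's correction comes to +12.4 kcal/mol. The entropy term alone comes to +12.2 kcal/mol: at the saddle point two molecules move as one unit, and free motion has turned into vibration. Four in five of 1,460 counted reactions of the class show a correction from +11.6 kcal/mol to +14.5 kcal/mol, median +13.2 kcal/mol; here it lies inside that range. Adding 13.2 kcal/mol to the electronic barrier of each of these reactions gave the one in free energy to within 1.6 kcal/mol in at least four cases in five: the margin to keep. For this reaction the sum is 22.8 kcal/mol, the computed barrier 22.0 kcal/mol: a gap of 0.8 kcal/mol, inside the margin.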